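Let us begin with what hangs on the ring, and here is the step as drawn: `FC(F)(F)C(F)(F)[c:2]1[cH:9]cc[c:4]([O:7][CH2:10][CH:3]=[CH2:6])[cH:11]1>>FC(F)(F)C(F)(F)[C:2]1=[CH:9]C=C[C:4](=[O:7])[C@@H:11]1[CH2:6][CH:3]=[CH2:10]`. On C4 sits O7, and O7 carries the allyl chain, which runs from C10 through C3 to C6. C2 bears the pentafluoroethyl group. C11 is the ring carbon with a hydrogen between them, so it has C4 on one side and C2 on the other. Reading across the arrow, we see that C11-C6 forms and O7-C10 breaks. We also see that C4-O7 rises to a double bond, that C10-C3 rises to a double bond, and that C3-C6 drops to a single bond. C11 now carries the allyl chain through C6, and it keeps its hydrogen.

As drawn, from left to right, this step is a Claisen-type [3,3]-sigmatropic rearrangement of an allyl vinyl or allyl aryl ether, sulfide or amine.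

What should we look for? The forecaster reasoned that a boat transition state would cost more than a chair. It reasoned that the pentafluoroethyl group on C2 would draw electron density from the ring and nudge the barrier upward. The forecaster expected the step to be endothermic. It thought that such a step should have a late transition state displaced toward product. It expected O7-C10 to change before C11-C6, with the breaking bond running ahead of the forming one. It expected a single stage through one transition state, with no intermediate.

Now we walk the path from the reactant end. For the energies, unless something else is named, barriers are counted from the minimum at the reactant end of the path and given in electronic energy, in the gas phase, at B3LYP-D3(BJ)/def2-SVP. The path computed for this step runs through the boat saddle point. For the bonds, bond orders are Wiberg bond orders in the IAO basis and charges are IAO charges. We keep our eyes on C11-C6 and O7-C10: 2% of the way along the stretch of the path in which the bonds change, the electronic energy at B3LYP-D3(BJ)/def2-SVP in the gas phase lies 14.9 kcal/mol above the minimum at the reactant end of the path; C11-C6 measures 2.69 Å (bond order 0.03), O7-C10 measures 1.52 Å (0.86).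

Where does the transition state lie? The transition state lies at 57% of the stretch of the path in which the bonds change. The blind forecast that the transition state would be late does not hold: early or late is judged here by the bond orders: on average the two forming and breaking bonds have come 56% of their way at the transition state (early under 40%, late over 60%), which makes it central; the place on the way, in per cent of the stretch, is a second measure.

How high is that saddle point? With the triple-zeta basis on the same geometry, the calculation arrives at a barrier of 44.4 kcal/mol in electronic energy above the minimum at the reactant end of the path at ωB97M-V/def2-TZVP//B3LYP-D3(BJ)/def2-SVP in the gas phase. The path's own figure is a barrier of 36.8 kcal/mol in electronic energy above the minimum at the reactant end of the path at B3LYP-D3(BJ)/def2-SVP in the gas phase. The blind forecast of 38.0 kcal/mol for the barrier in electronic energy above the minimum at the reactant end of the path at B3LYP-D3(BJ)/def2-SVP in the gas phase proved 1.2 kcal/mol too high, which counts as a hit.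

Do C11-C6 and O7-C10 change together, or one after the other? The blind forecast that O7-C10 would change before C11-C6 along the path holds: along the path C11-C6 lags behind O7-C10. O7-C10 is half changed at 37% of the stretch of the path in which the bonds change, and C11-C6 is half changed at 66% of that stretch. As for the shape of the profile, the blind forecast that the path would run in one stage holds: the path has a single stage.

Then we look again at C11-C6 and O7-C10: 98% of the way along the stretch of the path in which the bonds change, the electronic energy at B3LYP-D3(BJ)/def2-SVP in the gas phase lies 24.6 kcal/mol above the minimum at the reactant end of the path; C11-C6 measures 1.71 Å (bond order 0.84), O7-C10 measures 2.54 Å (0.03). The point at 98% of that stretch is not the path's end: its energy stands 11.2 kcal/mol above the minimum at the product end of the path. The step carries a reaction energy of 13.4 kcal/mol in electronic energy between the minima at the two ends of the path at B3LYP-D3(BJ)/def2-SVP in the gas phase.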